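In `FC(F)(F)c1ccc(/[CH:6]=[CH:7]/[CH2:4][N:8]=[N+:2]=[N-:1])cc1>>FC(F)(F)c1ccc([C@@H:6]([N:1]=[N+:2]=[N-:8])[CH:7]=[CH2:4])cc1`, the bond to be made is N1-C6 and the bond to be broken is N8-C4. The step drawn here, read from left to right, is a [3,3]-sigmatropic shift of an allylic azide (Winstein rearrangement).

The reactant is built on a three-carbon chain, with the azide group at one end and an aryl group at the other. C4 is a methylene carbon: it bears two hydrogens and is bonded to C7 and N8. C7 and C6 each bear one hydrogen and share the double bond of the chain, drawn trans. The aryl group on C6 is a benzene ring with a trifluoromethyl group para to C6, and neither takes part in the bonds that change. The azide group is a chain of three nitrogens, N8, N2 and N1, joined by two double bonds as drawn. N8 is the nitrogen bonded to carbon, N2 carries the formal positive charge, and the terminal N1 carries the formal negative charge.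

The new bond joins this terminal nitrogen to the carbon at the other end of the three-carbon chain: N1-C6 forms while N8-C4 breaks. Within the chain, C7-C6 drops to a single bond and C4-C7 rises to a double bond.

The product has a vinyl group, with C4 as its methylene end. C6 now bears a hydrogen, the aryl group, C7 and N1, which makes it a stereocentre, drawn as one enantiomer. In the azide group N1 is now the nitrogen bonded to carbon, and the terminal N8 carries the formal negative charge.

Counted from the reactant at its lowest located minimum: electronic energies, gas phase, geometries from B3LYP-D3(BJ)/def2-SVP throughout. The barrier of this step: 25.7 kcal/mol at B3LYP-D3(BJ)/def2-SVP; 28.2 kcal/mol at ωB97M-V/def2-TZVP; the move, +2.5 kcal/mol. Eight of ten of the 46 steps of its class computed alike show a move between +2.3 kcal/mol and +3.3 kcal/mol, with a median of +2.6 kcal/mol: this step lies inside that span. The barrier at B3LYP-D3(BJ)/def2-SVP with the class's median added came within 0.7 kcal/mol of the barrier at ωB97M-V/def2-TZVP in eight of ten or more of these steps: allow for as much on a next step of the class. On this step itself 25.7 kcal/mol with the median added gives 28.3 kcal/mol, 0.1 kcal/mol from the 28.2 kcal/mol at ωB97M-V/def2-TZVP: within that allowance; with nothing added the two barriers lie 2.5 kcal/mol apart; this step is one of the 46 steps counted.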